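`C/[CH:5]=[CH:1]/[CH-:3][N+:9](c1cccc(Cl)c1)=[CH2:2]>>C[C@@H:5]1[CH2:2][N:9](c2cccc(Cl)c2)[CH:3]=[CH:1]1`

`C/[CH:5]=[CH:1]/[CH-:3][N+:9](c1ccc(C#N)cc1)=[CH2:2]>>C[C@H:5]1[CH2:2][N:9](c2ccc(C#N)cc2)[CH:3]=[CH:1]1`

The pair shown is made of two reactions of a single class: each time, from left to right as drawn, a 1,5-electrocyclisation of a C-vinyl azomethine ylide.

Both reactions share one skeleton: on the left-hand side stands an open chain of five atoms, C5, C1, C3, N9 and C2, with a methyl group on C5 and a methylene end at C2. In that chain C5 and C1 are joined by a double bond, C3 carries a formal negative charge, and N9 carries a formal positive charge and is double-bonded to C2. The right-hand side of each reaction is a neutral five-membered ring with one nitrogen in it. The ring closes through C2-C5, a new bond joining the two ends of the chain. N9-C2 drops to a single bond, and so does C1-C5, while C3-C1 rises to a double bond. The formal charges on C3 and N9 are gone, and no connection between two atoms is gone. The one group that is changed is the aryl group on N9: a 3-chlorophenyl group in the 3-chlorophenyl member, a 4-cyanophenyl group in the 4-cyanophenyl member. On each side of both reactions this group is bonded directly to N9, an atom whose bond to C2 changes; the chlorine or the cyano group stands further off, on the phenyl ring.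

The structures of reactants and products were optimised once, in the gas phase, and both media use them; one definition serves both members: right-hand side less left-hand side, taken between the reactant and the product, each at its lowest located minimum; reaction energies are ranked with their signs, the more negative being the lower, and not ranked at 1.0 kcal/mol or less apart; the reaction energies compared are electronic ones, from the single level B3LYP-D3(BJ)/def2-SVP.

The reaction energies in the gas phase are -42.7 kcal/mol (the 3-chlorophenyl member) and -45.1 kcal/mol (the 4-cyanophenyl member); the two differ by 2.4 kcal/mol, with the 4-cyanophenyl member the lower.

In a conductor-like polarizable continuum model of toluene, -42.9 kcal/mol is computed as the reaction energy of the 3-chlorophenyl member, -45.8 kcal/mol as that of the 4-cyanophenyl member, so that the 4-cyanophenyl member lies 2.9 kcal/mol lower.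

The difference, the 4-cyanophenyl member's reaction energy less the 3-chlorophenyl member's, is itself a reaction energy: that of a formal exchange, the 4-cyanophenyl member's reaction run forwards and the 3-chlorophenyl member's run backwards.

The step from the gas phase to the conductor-like model of toluene changes the reaction energy of the 3-chlorophenyl member by -0.2 kcal/mol and that of the 4-cyanophenyl member by -0.7 kcal/mol: the difference goes from -2.4 kcal/mol to -2.9 kcal/mol, a change of 0.5 kcal/mol.

From 112 reactions of this class 154 pairs were formed and counted: one reaction energy shifts by 0.8 kcal/mol and a pair's difference by 0.4 kcal/mol (median sizes); in eight pairs out of ten the difference changes by 0.7 kcal/mol at most; ranking is possible in the gas phase for 132 pairs: in the conductor-like model of toluene the ranking comes out the same in 125, opposite in none, too close to call in 7; this pair was itself counted for the class.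

Given a further pair from this class, estimate the difference in the conductor-like model of toluene by the one in the gas phase; eight times out of ten the two lie within 0.7 kcal/mol; the lower member stays the lower in 125 of 132 pairs that can be ranked; one reaction energy alone shifts by 0.8 kcal/mol in the median, at least double the 0.4 kcal/mol of a difference; agreement between the two settings is counted; the accuracy of the continuum model is a separate matter.

This pair's own difference changes by 0.5 kcal/mol between the two settings, within the rule's 0.7 kcal/mol; the ranking is the same both times: the 4-cyanophenyl member lies lower in the gas phase and in the conductor-like model of toluene.

How often such an estimate holds was counted on some computed cases of the class; for further cases it may hold less often.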